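The step is drawn as `c1(OC[CH:5]=[CH2:4])[c:9]c(CC=C)c(cc1OC)C/C=C/c1ccc(c(c1)O)OC>>COc1c(O)cc(cc1)/C=C/Cc1cc(OC)c2[c:9]([CH2:4][CH:5]CO2)c1CC=C`. C9 is the ring carbon that bears the radical. One ring neighbour of C9 carries the allyloxy group, in which C5 is the inner alkene carbon and C4 the methylene end. The other ring neighbour of C9 carries a second allyl group, attached through carbon. The methoxy group and the chain that ends in a second aromatic ring stand on other ring carbons.

In kind, the step is a six-membered ring closure by an aryl radical on an allyl group.

Which bonds change? C4-C9 forms, joining the radical carbon to the methylene end of the allyloxy group. C4-C5 becomes single, and in the product C5 carries the radical. The new ring holds the oxygen of the allyloxy group.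

How far apart are the two joining carbons at the saddle point? The optimised structure shows C4-C9 at 2.31 Å at the saddle point, set beside a C4-C9 separation of 1.51 Å at the path's product end.

And what does the alkene bond look like in these pictures? Side by side, the calculation finds C4-C5 of length 1.32 Å at the reactant end, a C4-C5 distance of 1.34 Å at the saddle and a C4-C5 distance of 1.48 Å at the product end.

That leaves the energies: how high is the climb, and where does the step end?

Energies and coordinates were computed with OrbMol v2, which is a neural network potential. For the numbers that come next, gas-phase electronic energy is meant, counted from the minimum at the start of the path.

This step has a barrier of 7.2 kcal/mol. Its balance is a reaction energy of -38.0 kcal/mol, from start to end of the path. The path began from a single starting conformer. The potential imitates ωB97M-V in def2-TZVPD.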